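Notes to self on the swap step `C[N:1](N)[C:9](C)(C)[C:5](=O)[OH:3]>>C[N:1](N)[C:5](=O)[C:9](C)(C)[OH:3]`. The forecaster could see the two structures, the list of bonds that change, the method and the medium. It could see no energy, no length and no bond order from the calculation.

What the drawing says: in `C[N:1](N)[C:9](C)(C)[C:5](=O)[OH:3]` the nitrogen N1 sits on the carbon C9 that carries two methyl groups, and the hydroxyl oxygen O3 sits on the carbonyl carbon C5. In `C[N:1](N)[C:5](=O)[C:9](C)(C)[OH:3]` they have traded places. N1-C5 forms and C9-O3 forms, while C5-O3 breaks and C9-N1 breaks. The reacting atoms make a ring of four at the transition state.

The forecaster's line of thought, kept short. The forecaster reasoned that a four-centre exchange of two sigma bonds should cost a lot of energy. It reasoned that the lone pair on the nitrogen could start adding to the carbonyl carbon like a nucleophile, so that this new bond should be the tighter of the two forming ones. The hydroxyl oxygen was thought to be the poorer nucleophile, and its new bond to the dimethyl carbon was expected to be the more stretched one. The forecaster thought that the two methyl groups should support positive character on that carbon and should take something off the barrier. The forecaster argued that making and breaking should balance in such an exchange, and it reasoned that the saddle point should therefore sit in the middle of the path.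

Now the computed geometry. For the nitrogen-to-carbonyl contact the optimised saddle point has an N1-C5 distance of 1.46 Å at the transition state, to be set beside an N1-C5 distance of 1.38 Å at the product end of the path. The blind forecast of 1.90 Å for N1-C5 at the transition state was 0.44 Å too long. The oxygen's new contact comes out as a C9-O3 distance of 2.21 Å, against a C9-O3 distance of 1.43 Å at the product end of the path. On that distance, the blind forecast of 2.10 Å for C9-O3 at the transition state was 0.11 Å too short, which counts as a hit. The two breaking bonds stand at a C5-O3 distance of 1.55 Å and a C9-N1 distance of 2.46 Å.

Next question: how high is the saddle point? Convention to remember: barriers are counted from the minimum at the reactant end of the path; unless something else is named they are given in electronic energy, in the gas phase, at ωB97M-V/def2-TZVP//B3LYP-D3(BJ)/def2-SVP. The climb is a 76.5 kcal/mol barrier in electronic energy above the minimum at the reactant end of the path at ωB97M-V/def2-TZVP//B3LYP-D3(BJ)/def2-SVP in the gas phase. The blind forecast of 55.0 kcal/mol for the barrier in electronic energy above the minimum at the reactant end of the path at ωB97M-V/def2-TZVP//B3LYP-D3(BJ)/def2-SVP in the gas phase was 21.5 kcal/mol too low. For the two ends, the calculation finds a reaction energy of 4.1 kcal/mol in electronic energy between the minima at the two ends of the path at ωB97M-V/def2-TZVP//B3LYP-D3(BJ)/def2-SVP in the gas phase.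

Where on the path does the saddle point lie? A note on definitions: the charges are IAO charges and the bond orders are of Wiberg's kind, in the IAO basis, at B3LYP-D3(BJ)/def2-SVP. Bond by bond, N1-C5 has covered 76% of the way to its product bond order at the transition state, and C9-O3 has covered 20% of the way to its product bond order. On the breaking side, C5-O3 has covered 38% of the way to its product bond order, and C9-N1 has covered 91% of the way to its product bond order. On average the four forming and breaking bonds stand at 56% of their change in bond order. Concerning the position, the blind forecast that the transition state would be central holds: this is a central transition state.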